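The reactant end of the path holds two molecules. One of them is `C[N-:1][N+:4]#[C:5]C(F)(F)F`, in which a methyl group sits on N1, N1 is bonded to N4, N4 is triply bonded to C5, and C5 carries the trifluoromethyl group. The other is `Clc1cccc([C:7]#[N:2])c1`, a benzene ring bearing a chlorine atom and a cyano group, whose carbon is C7 and whose nitrogen is N2. The chlorine atom and the cyano group stand meta to each other on that ring. As one equation the step is `C[N-:1][N+:4]#[C:5]C(F)(F)F.Clc1cccc([C:7]#[N:2])c1>>C[n:1]1[n:4][c:5](C(F)(F)F)[n:2][c:7]1-c1cccc(Cl)c1`.

As drawn, from left to right, this step is a 1,3-dipolar cycloaddition of a nitrile imine to a nitrile.

Two bonds form, C5-N2 and N1-C7, and no bond breaks as drawn. Each new bond joins an atom of one molecule to an atom of the other: C5 and N1 belong to the molecule with the trifluoromethyl group, N2 and C7 to the molecule with the chlorine atom. N1 stays bonded to N4, N4 to C5, and N2 to C7. The product holds a five-membered ring of N1, N4, C5, N2 and C7, with the methyl group on N1, the trifluoromethyl group on C5 and the chlorophenyl ring on C7.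

Two conventions carry through everything that comes next. For the energies, unless something else is named, an energy here is an electronic energy at B3LYP-D3(BJ)/def2-SVP in the gas phase, and a barrier is counted from the complex of the two partners. For the bonds, by bond order is meant the Wiberg bond order in the IAO basis, by charge the IAO charge.

Where on the path does the transition state lie? The transition state lies at 23% of the stretch of the path in which the bonds change. The atoms to watch there are C5, N2, N1 and C7. 23% into the stretch of the path in which the bonds change, the electronic energy at B3LYP-D3(BJ)/def2-SVP in the gas phase stands at 11.0 kcal/mol above the complex of the two partners; C5-N2 is 2.03 Å long (bond order 0.30), N1-C7 is 2.50 Å long (0.14).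

How far have the bond changes come at the transition state? Judged by how far the bond changes have come at the transition state, 17% on average (under 40% early, over 60% late), the transition state is early; the per cent of the stretch says where it lies on the way, which is another measure.

How high is the barrier? The calculation gives a barrier of 11.0 kcal/mol in electronic energy above the complex of the two partners at B3LYP-D3(BJ)/def2-SVP in the gas phase. Beside it stands a barrier of 12.7 kcal/mol in electronic energy above the complex of the two partners at ωB97M-V/def2-TZVP//B3LYP-D3(BJ)/def2-SVP in the gas phase.

Do the two new bonds change together or one after the other? Along the path N1-C7 lags behind C5-N2. Taken bond by bond, C5-N2 is half changed at 40% of the stretch of the path in which the bonds change, and N1-C7 is half changed at 69% of that stretch. The path has a single stage.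

The next place to look is at C5-N2 and N1-C7 once more. 99% into the stretch of the path in which the bonds change, the electronic energy at B3LYP-D3(BJ)/def2-SVP in the gas phase stands at 57.4 kcal/mol below the complex of the two partners; C5-N2 is 1.37 Å long (bond order 1.29), N1-C7 is 1.48 Å long (1.16). At 99% of that stretch the path is not yet at its end: the energy there lies 22.7 kcal/mol above the minimum at the product end of the path. In the calculation, the step has a reaction energy in electronic energy between the minima at the two ends of the path at B3LYP-D3(BJ)/def2-SVP in the gas phase that comes to -80.1 kcal/mol.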